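Start with what sits on the reacting atoms in this drawing: `c1ccc(/[N:6]=[CH:2]/[CH:3]=[CH:4]\[CH3:9])cc1>>c1ccc([NH:6]/[CH:2]=[CH:3]\[CH:4]=[CH2:9])cc1`. N6 carries a phenyl ring and is double-bonded to C2, and C9 is a methyl carbon on C4, at the far end of the chain. What has to change? The H9-C9 bond breaks and the H9-N6 bond forms. C2-N6 and C4-C3 each drop to a single bond, while C9-C4 and C3-C2 each rise to a double bond.

The step drawn here, read from left to right, is a [1,5] sigmatropic shift of hydrogen from a methyl group, cis to the imine carbon and facing the lone pair of nitrogen, to the nitrogen of a 1-azadiene, giving a dienamine.

What would you expect from these structures alone? The forecaster pictured H9 passing from C9 to N6 in a cyclic transition state. The forecaster reasoned that N6 would take up H9 readily because its lone pair would help and the new H9-N6 bond would be strong. It expected the phenyl ring on N6 to ease the partial negative character arriving there. It mistook the methyl group, which is allylic, for an unactivated one, and so expected that group to keep the barrier from falling very far. The forecaster judged the conjugated imine to be quite stable. It reasoned that the extended conjugation of the product would only partly pay for turning an imine into an enamine. The step should therefore end somewhat above where it began.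

Now fix the terms: the level is ωB97M-V/def2-TZVP//B3LYP-D3(BJ)/def2-SVP in the gas phase, the energies are given in electronic energy and a barrier is counted from the reactant at its lowest located minimum, unless something else is named. How high is the saddle point? The calculation gives a barrier of 28.6 kcal/mol at ωB97M-V/def2-TZVP//B3LYP-D3(BJ)/def2-SVP in the gas phase, in electronic energy, above the reactant at its lowest located minimum. On that climb, the blind forecast of 33.0 kcal/mol for the barrier in electronic energy above the reactant at its lowest located minimum at ωB97M-V/def2-TZVP//B3LYP-D3(BJ)/def2-SVP in the gas phase lies 4.4 kcal/mol over the calculated value.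

Which kind of energy comes next? With zero-point energy included, you get a barrier of 25.9 kcal/mol at ωB97M-V/def2-TZVP//B3LYP-D3(BJ)/def2-SVP in the gas phase, in electronic energy with zero-point energy, above the reactant at its lowest located minimum. Enthalpy brings a barrier of 25.2 kcal/mol at ωB97M-V/def2-TZVP//B3LYP-D3(BJ)/def2-SVP in the gas phase, in enthalpy, above the reactant at its lowest located minimum. Turn to free energy and you read a barrier of 27.2 kcal/mol at ωB97M-V/def2-TZVP//B3LYP-D3(BJ)/def2-SVP in the gas phase, in free energy (harmonic, 1 atm), above the reactant at its lowest located minimum. The low-mode treatment gives a barrier of 26.9 kcal/mol at ωB97M-V/def2-TZVP//B3LYP-D3(BJ)/def2-SVP in the gas phase, in free energy (low modes after Grimme, 1 atm), above the reactant at its lowest located minimum. The standard state of a free energy is the fixed reference pressure of a gas or fixed reference concentration of a dissolved species at which that free energy is quoted. On the molar standard state you have a barrier of 27.2 kcal/mol at ωB97M-V/def2-TZVP//B3LYP-D3(BJ)/def2-SVP in the gas phase, in free energy (harmonic, 1 M), above the reactant at its lowest located minimum and a barrier of 26.9 kcal/mol at ωB97M-V/def2-TZVP//B3LYP-D3(BJ)/def2-SVP in the gas phase, in free energy (low modes after Grimme, 1 M), above the reactant at its lowest located minimum.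

So far every count began at the reactant at its lowest located minimum. What if you start where the path itself starts? Back in electronic energy, that zero gives a barrier of 28.9 kcal/mol at ωB97M-V/def2-TZVP//B3LYP-D3(BJ)/def2-SVP in the gas phase, in electronic energy, above the minimum at the reactant end of the path.

Where does the step lead? The calculation has a reaction energy of 0.4 kcal/mol at ωB97M-V/def2-TZVP//B3LYP-D3(BJ)/def2-SVP in the gas phase, in electronic energy, between the reactant and the product, each at its lowest located minimum. The blind forecast of 3.0 kcal/mol for the reaction energy in electronic energy between the reactant and the product, each at its lowest located minimum at ωB97M-V/def2-TZVP//B3LYP-D3(BJ)/def2-SVP in the gas phase lies 2.6 kcal/mol over the calculated value. It also reports a reaction energy of 1.6 kcal/mol at ωB97M-V/def2-TZVP//B3LYP-D3(BJ)/def2-SVP in the gas phase, in electronic energy, between the minima at the two ends of the path. The path also shows a reaction energy of 0.0 kcal/mol at B3LYP-D3(BJ)/def2-SVP in the gas phase, in electronic energy, between the minima at the two ends of the path.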